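`C[N+:3](C)([O-:5])[CH2:8][C:9]#[C:7]c1ccco1>>C[N:3](C)[O:5][C:7](c1ccco1)=[C:9]=[CH2:8]`

`C[N+:3](C)([O-:5])[CH2:8][C:9]#[C:7]c1ccccc1>>C[N:3](C)[O:5][C:7](c1ccccc1)=[C:9]=[CH2:8]`

Each of the two reactions drawn here, read from left to right, is a [2,3] shift of propargylamine N-oxides to O-allenyl hydroxylamines.

What stays the same in both reactions is the working part of the molecule. N3 carries two methyl groups and O5, with a formal plus charge on N3 and a formal minus charge on O5, and its fourth bond goes to the methylene carbon C8. C8 is joined to C9, and C9 is triple-bonded to C7. In the 2-furyl member and the phenyl member alike, the new bond C7-O5 forms and the C8-N3 bond breaks. C9-C8 rises to a double bond, and C7-C9, a triple bond in the starting material, is drawn as a double bond in the product. One group is changed from one member to the other, and it stands directly on C7, an atom that gains a bond. The 2-furyl member has a five-membered ring with one oxygen in it, attached through the ring carbon next to that oxygen. The phenyl member has a six-membered ring of carbon atoms. In each product N3 is neutral, keeps its two methyl groups and is bonded to O5, and O5 is bonded to C7. C7, still carrying its ring, is double-bonded to C9, and C9 is double-bonded to C8, so these three carbons make up an allene with C8 as its methylene end.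

Each structure is the one optimised at B3LYP-D3(BJ)/def2-SVP, whatever the level of its energy; the kind of energy and the medium stay the same throughout: electronic energy, in the gas phase; at 1.0 kcal/mol or less a gap counts as too close to call; a barrier means, for both members, the height above the reactant at its lowest located minimum.

At B3LYP-D3(BJ)/def2-SVP one finds a barrier of 14.3 kcal/mol for the 2-furyl member and of 13.2 kcal/mol for the phenyl member: the two lie 1.1 kcal/mol apart, and the phenyl member has the lower barrier.

The barriers at B3LYP-D3(BJ)/def2-TZVP are 17.7 kcal/mol for the 2-furyl member and 16.9 kcal/mol for the phenyl member: 0.8 kcal/mol apart, and so too close to call.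

The 2-furyl member's barrier moves by +3.4 kcal/mol from B3LYP-D3(BJ)/def2-SVP to B3LYP-D3(BJ)/def2-TZVP, the phenyl member's by +3.7 kcal/mol; with its sign, as the phenyl member's barrier less the 2-furyl member's, the gap reads -1.1 kcal/mol and then -0.8 kcal/mol: a move of 0.3 kcal/mol.

With 46 pairs of 36 reactions of this class counted, a barrier's move has a median size of 1.7 kcal/mol, a gap's move one of 0.1 kcal/mol, and eight of ten gaps move by no more than 0.3 kcal/mol; taken over the 18 pairs whose gap is called at B3LYP-D3(BJ)/def2-SVP: the same order at B3LYP-D3(BJ)/def2-TZVP in 14, the other order in none, too close to call in 4; this pair is among those counted.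

Turning to a further pair of the class, what the gap is at B3LYP-D3(BJ)/def2-SVP serves as the estimate at B3LYP-D3(BJ)/def2-TZVP, and eight of ten stay within 0.3 kcal/mol of that; against a gap's 0.1 kcal/mol, a barrier's own median move is 1.7 kcal/mol: twice as much or more; what is counted is what the change of level does to a pair's gap, not the error of either level.

The gap of this pair moves by 0.3 kcal/mol, which lies within the 0.3 kcal/mol that covers eight cases of ten; the order of the two is called at B3LYP-D3(BJ)/def2-SVP and too close to call at B3LYP-D3(BJ)/def2-TZVP.

How often such an estimate holds was counted on some computed cases of the class; for further cases it may hold less often.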